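The forecaster had before it the two drawn structures, the list of bonds that change, and the method to be used; it had no geometry, no energy and no bond order. The reactant is `C[C:7](/[N:1]=[CH:4]/N)=[CH2:3]`, an open chain in which C3 is a terminal methylene carbon joined to C7, C7 bears a methyl group and is joined to N1, and N1 is joined to C4, which carries an amino group. The product is `C[C:7]1=[N:1][CH:4](N)[CH2:3]1`, a ring of four atoms as drawn. To get from one to the other, C4-C3 forms. In the drawn structures C7-C3 drops to a single bond, C7-N1 rises to a double bond, and C4-N1 drops to a single bond. At the saddle point the reacting atoms form a ring of four atoms.

From these structures the forecaster reasoned that the step is a thermal ring closure of four electrons. It reasoned that the two chain ends would have to twist toward each other, that the conjugation through N1 would be given up, and that a small ring would be costly to make. The forecaster thought that the amino group on C4 should polarise the chain and that this polarisation should ease the closure somewhat, so the barrier was expected to be demanding but below that of an unsubstituted chain. The forecaster argued that the product should lie above the reactant in energy, and it inferred that the transition state would therefore be late. The same polar character was expected to tighten the approach of the two ends, so the forming bond should come out a little shorter than in neutral closures of this type.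

The geometry comes ahead of the energies. The optimised saddle point carries a single imaginary frequency of 607i cm-1, and the path runs in one stage. Its defining distance is that between the two chain ends: the structure has C4-C3 measuring 2.06 Å at the transition state, to be set beside C4-C3 measuring 1.58 Å at the product end of the path. On this distance, the blind forecast of 2.05 Å for C4-C3 at the transition state came out 0.01 Å too short, which counts as a hit.

The height of the saddle point needs a convention for the energies: the level is ωB97M-V/def2-TZVP//B3LYP-D3(BJ)/def2-SVP in the gas phase and the energies are given in electronic energy, unless something else is named; a barrier is counted from the minimum at the reactant end of the path. Between its two ends the path has a reaction energy of 13.7 kcal/mol in electronic energy between the minima at the two ends of the path at ωB97M-V/def2-TZVP//B3LYP-D3(BJ)/def2-SVP in the gas phase. For the climb itself the calculation gives a barrier of 36.2 kcal/mol in electronic energy above the minimum at the reactant end of the path at ωB97M-V/def2-TZVP//B3LYP-D3(BJ)/def2-SVP in the gas phase. The blind forecast of 37.0 kcal/mol for the barrier in electronic energy above the minimum at the reactant end of the path at ωB97M-V/def2-TZVP//B3LYP-D3(BJ)/def2-SVP in the gas phase came out 0.8 kcal/mol too high, which counts as a hit.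

What remains is how far the bonding has changed at the saddle point, and here a second convention applies: the charges are IAO charges and the bond orders are of Wiberg's kind, in the IAO basis, at B3LYP-D3(BJ)/def2-SVP. The four bonds of the reacting ring can be taken in turn. The analysis finds a bond order of 0.54 for C4-C3 at the transition state and a bond order of 1.26 for C7-C3. The two bonds at nitrogen show a bond order of 1.59 for C7-N1 and a bond order of 1.19 for C4-N1. For the new bond, C4-C3 has covered 54% of the way to its product bond order. Regarding the position of the saddle point along the path, the blind forecast that the transition state would be late does not hold: this is a central transition state.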